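I begin with the drawings. The diene `[CH2:4]=[CH:9]/[CH:5]=[CH:6]/C` carries a methyl group on C6, one of its two ends. C4 at the other end is a bare methylene. The dienophile `N#C/[CH:1]=[CH:2]/Cl` carries a cyano group on C1 and a chlorine on C2. Two bonds form: C4-C1 and C6-C2. A ring of six atoms closes. C9-C5 rises to a double bond. C4-C9 drops to a single bond, C5-C6 drops to a single bond, and C1-C2 drops to a single bond.

Now the one change. In `[CH2:4]=[CH:9]/[CH:5]=[CH:6]/COC` a methoxymethyl group stands where the methyl group stood. Nothing else differs. The group sits directly on C6, an atom that takes a new bond, and its oxygen stands one carbon out from C6.

What would one expect from the structures alone? The forecaster reasoned that a methyl group would push a little electron density into the diene. It reasoned that the oxygen of the methoxymethyl group would pull density away through the bonds. It expected the larger group to pay a small price beside the chlorine-bearing carbon. The forecaster thought that extra contact with the dienophile would recover part of that loss. The forecaster concluded that the methyl member should have the marginally lower barrier, and that the two barriers should count as essentially the same.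

The level is ωB97M-V/def2-TZVP//B3LYP-D3(BJ)/def2-SVP in the gas phase and the energies are given in electronic energy, unless something else is named; a barrier is counted from the separated molecules. The blind forecast that the two barriers would come out about the same does not hold: the barrier in electronic energy above the separated molecules at ωB97M-V/def2-TZVP//B3LYP-D3(BJ)/def2-SVP in the gas phase for the methyl member, 19.4 kcal/mol, is higher than that for the methoxymethyl member, 18.1 kcal/mol. On the size of the gap, the blind forecast of 0.7 kcal/mol for the gap between the two barriers in electronic energy above the separated molecules at ωB97M-V/def2-TZVP//B3LYP-D3(BJ)/def2-SVP in the gas phase came out 0.6 kcal/mol too small. I fix the difference from one member to the other: in the calculation, the barrier in electronic energy above the separated molecules at ωB97M-V/def2-TZVP//B3LYP-D3(BJ)/def2-SVP in the gas phase of the methoxymethyl member lies 1.3 kcal/mol below that of the methyl member.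

Now the transition states. Bond orders are Wiberg bond orders in the IAO basis and charges are IAO charges, at B3LYP-D3(BJ)/def2-SVP. I ask about C6-C2, on the atom that carries the group, and then about C4-C1 at the other end of the diene. C6-C2 and C4-C1 are about equally far along at the transition state of the methyl member. Next I set the two members side by side, bond by bond and atom by atom: the two members are about the same in the share of its change in bond order that C4-C1 has made, the share of its change in bond order that C6-C2 has made, the charge on C4, the charge on C6, the charge on C1 and the charge on C2, all at the transition state. Where on the path does each saddle point stand? The transition state is early in both members.

Now the end of the step. The reaction energy in electronic energy between the separate, relaxed molecules of the two sides at ωB97M-V/def2-TZVP//B3LYP-D3(BJ)/def2-SVP in the gas phase for the methoxymethyl member, -49.2 kcal/mol, is lower than that for the methyl member, -47.6 kcal/mol.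

I go back to the barriers once more. The barrier in electronic energy above the separated molecules at B3LYP-D3(BJ)/def2-SVP in the gas phase for the methoxymethyl member, 11.3 kcal/mol, is lower than that for the methyl member, 13.3 kcal/mol.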